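Which bonds have to change in `Fc1ccc([C:7](=[CH2:2])/[CH:1]=[CH:11]\[CH:9]=[CH:8]/[CH3:3])cc1>>Fc1ccc(/[C:7]([CH3:2])=[CH:1]/[CH:11]=[CH:9]\[CH:8]=[CH2:3])cc1`?

The step drawn here, read from left to right, is a [1,7]-sigmatropic hydrogen shift.

Start with the bonds that have to be made and broken: H3-C2 forms and H3-C3 breaks. The other six bonds that change lie in the carbon chain, and each keeps its two atoms.

Now read the reactant. It has an open chain of seven carbons, in the order C2, C7, C1, C11, C9, C8, C3. Double bonds join C2 to C7, C1 to C11 and C9 to C8, and single bonds join C7 to C1, C11 to C9 and C8 to C3. C3 is a methyl end, bearing H3 and two further hydrogens. C2 is a methylene end with two hydrogens. C1, C11, C9 and C8 bear one hydrogen each. C7 bears no hydrogen; its substituent is a benzene ring with a fluorine para to the chain. Both inner double bonds are drawn cis: C7 and C9 stand on the same side of the double bond between C1 and C11, and C11 and C3 stand on the same side of the double bond between C9 and C8.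

Along the chain, C7-C2 drops to a single bond, C1-C7 rises to a double bond, C11-C1 drops to a single bond, C9-C11 rises to a double bond, C8-C9 drops to a single bond, and C3-C8 rises to a double bond.

In the product, C2 is a methyl end bearing the former H3, and C3 is a methylene end. The benzene ring stands on C7, trans to C11 across the double bond between C7 and C1.

Counted from the reactant at its lowest located minimum; in this class one molecule passes through the saddle point; all at B3LYP-D3(BJ)/def2-SVP in the gas phase, the geometries and harmonic frequencies too.

Vibrations keep half a quantum each even at absolute zero: the zero-point energy; its change on the way to the saddle point goes into the barrier.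

In electronic energy 18.7 kcal/mol, with zero-point energy 16.5 kcal/mol: this reaction's correction comes to -2.2 kcal/mol.

333 reactions of the class are counted: their median correction is -2.6 kcal/mol, and four of five run from -3.0 kcal/mol to -2.2 kcal/mol.

For a further reaction of the class: its electronic barrier less 2.6 kcal/mol, margin 0.4 kcal/mol: enough in at least four of five counted reactions.

Here: 18.7 kcal/mol less 2.6 kcal/mol leaves 16.1 kcal/mol, against 16.5 kcal/mol computed: 0.4 kcal/mol apart, inside the margin.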